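Which bonds have to be made and broken in this step, between which atoms, and what sits at those atoms?

The answer starts from the drawing: `C/[N+:10]([CH2-:5])=[CH:6]/[C:4](C)=[O:2].C[C:9]#[C:1]CO>>C[N:10]1[CH2:5][C:1](CO)=[C:9](C)[C@H:6]1[C:4](C)=[O:2]`. The step drawn here, read from left to right, is a 1,3-dipolar cycloaddition of an azomethine ylide to an alkyne.

Two bonds form, C6-C9 and C5-C1, and none is drawn as breaking outright. The ylide is `C/[N+:10]([CH2-:5])=[CH:6]/[C:4](C)=[O:2]`: N10 carries a methyl group and a positive formal charge, and it is joined to two further carbons, the methylene end C5, which has the negative formal charge, and C6, by a double bond. C6 bears one hydrogen and an acetyl group, whose carbonyl carbon is C4 and whose oxygen is O2. The alkyne is `C[C:9]#[C:1]CO`: C9 bears a methyl group and C1 bears a hydroxymethyl group. C6-C9 joins the acetyl-bearing carbon to the methyl-bearing alkyne carbon, and C5-C1 joins the methylene end to the other alkyne carbon. The triple bond C9-C1 becomes a double bond in the product, `C[N:10]1[CH2:5][C:1](CO)=[C:9](C)[C@H:6]1[C:4](C)=[O:2]`, a neutral five-membered ring of N10, C5, C1, C9 and C6, in which N10 has single bonds to C5 and C6 and C6 is a stereocentre.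

A solvent model enters by single points alone, on the geometries optimised in the gas phase; the level is B3LYP-D3(BJ)/def2-SVP throughout, and the kind of energy is electronic; each barrier stands above the separated molecules. In the gas phase this step's barrier is 2.2 kcal/mol; in a conductor-like polarizable continuum model of acetonitrile it is 6.1 kcal/mol: the change of medium shifts the barrier by +3.9 kcal/mol. Among the steps counted for the class, 208 in all, the median of the shifts is +2.6 kcal/mol, and +1.9 kcal/mol to +3.3 kcal/mol is the span of eight in ten; this step, itself counted, lies above that span. If a further step of this class is in question, the barrier in the gas phase plus 2.6 kcal/mol serves as the estimate of the one in the conductor-like model of acetonitrile; the margin that goes with the estimate is 0.7 kcal/mol (so far does the span reach from its median); the margin tells how well the one medium's barrier can stand in for the other's, nothing on the continuum model's accuracy. With this step's own numbers the rule reads 2.2 kcal/mol plus 2.6 kcal/mol, or 4.8 kcal/mol, while the conductor-like model of acetonitrile gives 6.1 kcal/mol; the gap, 1.3 kcal/mol, lies outside the margin; with nothing added the gap would be 3.9 kcal/mol.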